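`C[Se@:3](=[O:8])[C:1](C)(C)[CH2:4]CC(F)(F)F`

A: Se3 carries a methyl group and a doubly bonded oxygen, O8, and it is joined to C1. C1 bears two methyl groups. Next to C1 stands C4, which holds H4 and one further hydrogen, and its remaining neighbour is a methylene carrying the trifluoromethyl group.

B: Show me the step as drawn.

A: `C[Se@:3](=[O:8])[C:1](C)(C)[CH2:4]CC(F)(F)F>>C[Se:3][OH:8].C[C:1](C)=[CH:4]CC(F)(F)F`

B: What must change?

A: H4-O8 forms, H4-C4 breaks and C1-Se3 breaks. C4-C1 rises to a double bond, Se3-O8 drops to a single bond, and one molecule becomes two.

A: As drawn, from left to right, this step is a selenoxide syn elimination.

B: What would one expect from the structures alone?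

A: The forecaster reasoned that the bond from selenium to a tertiary carbon would be weak. The forecaster expected the trifluoromethyl group to make H4 slightly more acidic. The forecaster concluded that these two features would keep the barrier low.

B: And the energy of the whole step?

A: The forecaster reasoned that the new oxygen-hydrogen and carbon-carbon pi bonds would outweigh the lost carbon-selenium and carbon-hydrogen bonds. The forecaster expected the trisubstituted alkene and the split into two fragments to add to the driving force. The forecaster concluded that the elimination would run clearly downhill.

B: Then let us turn to the calculation. How high is the saddle point?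

A: First the convention: energies are given in electronic energy at ωB97M-V/def2-TZVP//B3LYP-D3(BJ)/def2-SVP in the gas phase and a barrier is counted from the reactant at its lowest located minimum, unless something else is named. The calculation finds a barrier of 25.1 kcal/mol above the reactant at its lowest located minimum, in electronic energy at ωB97M-V/def2-TZVP//B3LYP-D3(BJ)/def2-SVP in the gas phase.

A: The blind forecast of 19.0 kcal/mol for the barrier in electronic energy above the reactant at its lowest located minimum at ωB97M-V/def2-TZVP//B3LYP-D3(BJ)/def2-SVP in the gas phase lies 6.1 kcal/mol under the calculated value.

B: That is the bare electronic energy. What comes next?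

A: Zero-point energy comes next, with a barrier of 21.6 kcal/mol above the reactant at its lowest located minimum, in electronic energy with zero-point energy at ωB97M-V/def2-TZVP//B3LYP-D3(BJ)/def2-SVP in the gas phase.

B: And enthalpy?

A: Enthalpy brings a barrier of 21.5 kcal/mol above the reactant at its lowest located minimum, in enthalpy at ωB97M-V/def2-TZVP//B3LYP-D3(BJ)/def2-SVP in the gas phase.

B: What exactly is the free energy of activation?

A: It is the reversible work of taking the molecule up to the saddle point at constant temperature and pressure, the quantity that enters the rate of the step. Here the step has a barrier of 20.9 kcal/mol above the reactant at its lowest located minimum, in free energy (harmonic, 1 atm) at ωB97M-V/def2-TZVP//B3LYP-D3(BJ)/def2-SVP in the gas phase.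

B: How are the low modes treated?

A: The Grimme treatment yields a barrier of 21.3 kcal/mol above the reactant at its lowest located minimum, in free energy (low modes after Grimme, 1 atm) at ωB97M-V/def2-TZVP//B3LYP-D3(BJ)/def2-SVP in the gas phase.

B: And the standard state?

A: The harmonic treatment at the other standard state yields a barrier of 20.9 kcal/mol above the reactant at its lowest located minimum, in free energy (harmonic, 1 M) at ωB97M-V/def2-TZVP//B3LYP-D3(BJ)/def2-SVP in the gas phase. The Grimme treatment there comes to a barrier of 21.3 kcal/mol above the reactant at its lowest located minimum, in free energy (low modes after Grimme, 1 M) at ωB97M-V/def2-TZVP//B3LYP-D3(BJ)/def2-SVP in the gas phase.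

B: Is there another place to start the count?

A: The minimum at the reactant end of the path is a starting point of its own, and from it the step shows a barrier of 21.1 kcal/mol above the minimum at the reactant end of the path, in electronic energy at ωB97M-V/def2-TZVP//B3LYP-D3(BJ)/def2-SVP in the gas phase.

B: Where does the step lead?

A: The two products have a reaction energy that comes to 1.3 kcal/mol between the separate, relaxed molecules of the two sides, in electronic energy at ωB97M-V/def2-TZVP//B3LYP-D3(BJ)/def2-SVP in the gas phase.

A: The blind forecast of -13.0 kcal/mol for the reaction energy in electronic energy between the separate, relaxed molecules of the two sides at ωB97M-V/def2-TZVP//B3LYP-D3(BJ)/def2-SVP in the gas phase lies 14.3 kcal/mol under the calculated value.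

B: And between the ends of the path?

A: The path shows a reaction energy that comes to -8.8 kcal/mol between the minima at the two ends of the path, in electronic energy at ωB97M-V/def2-TZVP//B3LYP-D3(BJ)/def2-SVP in the gas phase.

B: And with the geometry method?

A: That method has a reaction energy that comes to -11.0 kcal/mol between the minima at the two ends of the path, in electronic energy at B3LYP-D3(BJ)/def2-SVP in the gas phase.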